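`C[C:3]#[N+:2][C-:1](c1ccc(C(F)(F)F)cc1)[CH:5]=[CH2:8]`

Which bonds have to be made and broken among C1, N2, C3, C5 and C8? Read them off the reaction as drawn: `C[C:3]#[N+:2][C-:1](c1ccc(C(F)(F)F)cc1)[CH:5]=[CH2:8]>>C[C:3]1=[N:2][C:1](c2ccc(C(F)(F)F)cc2)=[CH:5][CH2:8]1`. The step drawn here, read from left to right, is a 1,5-electrocyclisation of a C-vinyl nitrile ylide.

Start with the reactant, `[CH2:8]=[CH:5][C-:1]([N+:2]#[C:3]C)c1ccc(C(F)(F)F)cc1`. What do you find at each reacting atom? C3 carries a methyl group and a triple bond to N2. N2 carries a formal positive charge and has two neighbours, C3 and C1. C1 carries a formal negative charge and has three neighbours: N2, C5 and an aryl ring, and that ring bears a trifluoromethyl group para to C1. C5 carries one hydrogen and a double bond to C8, and C8 is a methylene end with two hydrogens. These five atoms form an open chain, with C3 and C8 at its two ends.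

Now, which bonds change? One bond forms: C3-C8, between the two ends of that chain. How many break outright? None. C5-C8 drops to a single bond. C1-C5 rises to a double bond. C3-N2 goes from a triple bond to a double bond as drawn. No hydrogen moves from one atom to another, and the methyl group and the aryl ring stay on C3 and C1.

And what do you get? The product, `C[C:3]1=[N:2][C:1](c2ccc(C(F)(F)F)cc2)=[CH:5][CH2:8]1`, is a neutral five-membered ring that holds N2, and the formal charges at N2 and C1 are gone. C8 now bears two hydrogens and two carbon neighbours, C3 and C5.

Both barriers are electronic energies in the gas phase, counted from the reactant at its lowest located minimum, on geometries from B3LYP-D3(BJ)/def2-SVP. From B3LYP/def2-SVP to B3LYP-D3(BJ)/def2-SVP this step's barrier goes from 12.3 kcal/mol to 11.5 kcal/mol: by -0.8 kcal/mol. Its class, 39 steps computed alike, has a median of -0.8 kcal/mol for that change, with eight of ten from -1.5 kcal/mol to -0.2 kcal/mol: this step lies inside that span. The barrier at B3LYP/def2-SVP with the class's median added came within 0.7 kcal/mol of the barrier at B3LYP-D3(BJ)/def2-SVP in eight of ten or more of these steps: allow for as much on a next step of the class. For this step the sum is 11.5 kcal/mol and the barrier at B3LYP-D3(BJ)/def2-SVP 11.5 kcal/mol: 0.0 kcal/mol apart, within the allowance; taken as it is, the barrier at B3LYP/def2-SVP misses that at B3LYP-D3(BJ)/def2-SVP by 0.8 kcal/mol; this step is one of the 39 steps counted.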